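We start with the ring of six atoms in which the bonds change, and to see it we write the whole reaction on the board: `Cl/[CH:9]=[CH:7]/[CH:3]=[CH2:5].CN(C)C(=O)C[CH:6]=[O:8]>>CN(C)C(=O)C[C@H:6]1[C@H:9](Cl)[CH:7]=[CH:3][CH2:5][O:8]1`. Going round, the ring runs C9, C7, C3, C5, O8, C6 and back to C9. On the left, one molecule holds the four carbons C9, C7, C3 and C5 in a chain, with a chlorine on C9 and double bonds at C9-C7 and C3-C5. The other molecule carries the aldehyde carbon C6, doubly bonded to O8, and a methylene that links C6 to the dimethylamide group. The step drawn here, read from left to right, is a hetero-Diels-Alder reaction of a diene with a heterodienophile.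

Two bonds form: C9-C6 and C5-O8. C9-C7 drops to a single bond, C3-C5 drops to a single bond, and C6-O8 drops to a single bond, while C7-C3 rises to a double bond. The product `CN(C)C(=O)C[C@@H:6]1[O:8][CH2:5][CH:3]=[CH:7][C@H:9]1Cl` has a ring of five carbons and one oxygen, with the chlorine on C9 and the amide arm on C6. The transition state of this step is exo.

Now the questions for the board. One saddle point can have several numbers quoted for its height, so which one do we write down? How high does it stand above the two molecules apart? How far does that figure move on the same geometries when the level changes? And where does the step end?

We fix our terms before we write any energy: what follows is electronic energy at ωB97M-V/def2-TZVP on geometries from B3LYP-D3(BJ)/def2-SVP in the gas phase, with each barrier counted from the separated molecules, wherever nothing else is named. For this saddle point, the calculation gives a barrier of 22.5 kcal/mol in electronic energy above the separated molecules at ωB97M-V/def2-TZVP//B3LYP-D3(BJ)/def2-SVP in the gas phase.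

Next we keep the structures and line up the levels side by side. On the geometries optimised at B3LYP-D3(BJ)/def2-SVP, the saddle point's and those of the minima on both sides, the barrier in electronic energy above the separated molecules in the gas phase comes to 15.5 kcal/mol at B3LYP-D3(BJ)/def2-SVP, 25.8 kcal/mol at B3LYP/6-31G(d), 21.6 kcal/mol at B3LYP-D3(BJ)/def2-TZVP, 18.9 kcal/mol at PBE0-D3(BJ)/def2-TZVP and 22.5 kcal/mol at ωB97M-V/def2-TZVP. Beside that row we want the differences, each counted against the level that produced the geometries. We take the entries one at a time. From B3LYP-D3(BJ)/def2-SVP to B3LYP/6-31G(d)//B3LYP-D3(BJ)/def2-SVP the barrier, counted from the separated molecules, rises by 10.3 kcal/mol; both barriers are in electronic energy in the gas phase. For the next entry, from B3LYP-D3(BJ)/def2-SVP to B3LYP-D3(BJ)/def2-TZVP//B3LYP-D3(BJ)/def2-SVP the barrier, counted from the separated molecules, rises by 6.1 kcal/mol; both barriers are in electronic energy in the gas phase. And for the third, from B3LYP-D3(BJ)/def2-SVP to PBE0-D3(BJ)/def2-TZVP//B3LYP-D3(BJ)/def2-SVP the barrier, counted from the separated molecules, rises by 3.4 kcal/mol; both barriers are in electronic energy in the gas phase.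

That leaves the other side of the path, where the new ring stands closed. The step ends with a reaction energy that comes to -16.4 kcal/mol in electronic energy between the minima at the two ends of the path at B3LYP-D3(BJ)/def2-SVP in the gas phase. We finish with a reaction energy that comes to -19.5 kcal/mol in electronic energy between the minima at the two ends of the path at ωB97M-V/def2-TZVP//B3LYP-D3(BJ)/def2-SVP in the gas phase.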